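Start with what hangs on the reacting atoms in `Cc1ccc([N:9]=[N+:6]=[N-:5])cc1.C/[CH:7]=[CH:8]\CC#N>>Cc1ccc([N:9]2[N:6]=[N:5][C@H:7](C)[C@@H:8]2CC#N)cc1`. N9, the azide nitrogen at the ring end, carries a benzene ring with a methyl group para to it, and N5 is the bare far end of the azide. On the alkene, drawn cis, C7 carries a methyl group and C8 carries a methylene that bears the cyano group. N9-C8 forms and N5-C7 forms, and that closes a five-membered ring holding three nitrogens and two carbons.

The step drawn here, read from left to right, is a 1,3-dipolar cycloaddition of an azide to an alkene.

From the structures alone one would expect a slow partner in the azide. The forecaster reasoned that an aryl azide was a sluggish dipole. The ring methyl was expected to do nothing to sharpen the azide. The forecaster judged that the cyano group stood one carbon away from C8 and would reach the double bond only weakly. The forecaster concluded that the barrier would have to pay for the distortion of both partners. On the overall energy, the forecaster reasoned that two new sigma bonds would replace two pi bonds. It thought the new ring and the azide's lost stabilisation would limit the gain.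

Now for the numbers: what follows is electronic energy at ωB97M-V/def2-TZVP on geometries from B3LYP-D3(BJ)/def2-SVP in the gas phase, with each barrier counted from the separated molecules, wherever nothing else is named. The calculation gives a 19.1 kcal/mol barrier at ωB97M-V/def2-TZVP//B3LYP-D3(BJ)/def2-SVP in the gas phase, in electronic energy, above the separated molecules.

The blind forecast of 24.0 kcal/mol for the barrier in electronic energy above the separated molecules at ωB97M-V/def2-TZVP//B3LYP-D3(BJ)/def2-SVP in the gas phase was 4.9 kcal/mol too high.

A bare electronic energy is only the opening figure for a chemist. Zero-point energy is the vibrational energy a molecule keeps even at absolute zero. Counting it brings a 20.1 kcal/mol barrier at ωB97M-V/def2-TZVP//B3LYP-D3(BJ)/def2-SVP in the gas phase, in electronic energy with zero-point energy, above the separated molecules. Enthalpy comes next, with a 19.6 kcal/mol barrier at ωB97M-V/def2-TZVP//B3LYP-D3(BJ)/def2-SVP in the gas phase, in enthalpy, above the separated molecules. Free energy is the figure a synthetic chemist usually reaches for, and it shows a 33.9 kcal/mol barrier at ωB97M-V/def2-TZVP//B3LYP-D3(BJ)/def2-SVP in the gas phase, in free energy (harmonic, 1 atm), above the separated molecules. The low-mode treatment then gives a 34.5 kcal/mol barrier at ωB97M-V/def2-TZVP//B3LYP-D3(BJ)/def2-SVP in the gas phase, in free energy (low modes after Grimme, 1 atm), above the separated molecules. Changing the standard state as well leaves a 32.6 kcal/mol barrier at ωB97M-V/def2-TZVP//B3LYP-D3(BJ)/def2-SVP in the gas phase, in free energy (low modes after Grimme, 1 M), above the separated molecules.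

All of these start from the two molecules far apart. The other starting point is the pair already sitting against each other. From there the calculation has a 25.2 kcal/mol barrier at ωB97M-V/def2-TZVP//B3LYP-D3(BJ)/def2-SVP in the gas phase, in electronic energy, above the complex of the two partners. The same starting point, with the low-mode treatment and that standard state, carries a 27.4 kcal/mol barrier at ωB97M-V/def2-TZVP//B3LYP-D3(BJ)/def2-SVP in the gas phase, in free energy (low modes after Grimme, 1 M), above the complex of the two partners.

Then comes where the step leads. The path ends with a -24.8 kcal/mol reaction energy at ωB97M-V/def2-TZVP//B3LYP-D3(BJ)/def2-SVP in the gas phase, in electronic energy, between the minima at the two ends of the path. The path also shows a -20.0 kcal/mol reaction energy at B3LYP-D3(BJ)/def2-SVP in the gas phase, in electronic energy, between the minima at the two ends of the path. The step delivers a -31.9 kcal/mol reaction energy at ωB97M-V/def2-TZVP//B3LYP-D3(BJ)/def2-SVP in the gas phase, in electronic energy, between the separate, relaxed molecules of the two sides.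

The blind forecast of -31.0 kcal/mol for the reaction energy in electronic energy between the separate, relaxed molecules of the two sides at ωB97M-V/def2-TZVP//B3LYP-D3(BJ)/def2-SVP in the gas phase was 0.9 kcal/mol too high, which counts as a hit.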